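Bonds to make, reading `[CH:6]#[N+:7][CH2-:9].C[C:4](C1CC1)=[CH2:3]>>C[C@@:4]1(C2CC2)[CH:6]=[N:7][CH2:9][CH2:3]1`: C6-C4 and C9-C3, two new bonds, and none breaks outright. The step drawn here, read from left to right, is a 1,3-dipolar cycloaddition of a nitrile ylide to an alkene. The three-atom partner `[CH:6]#[N+:7][CH2-:9]` is a chain of C6, N7 and C9: C6 carries one hydrogen and a triple bond to N7, N7 bears the formal plus charge, and C9 is a methylene end with the formal minus charge. The alkene `C[C:4](C1CC1)=[CH2:3]` has a terminal methylene, C3, double-bonded to C4, and C4 carries a methyl group and a cyclopropyl ring. C4-C3 drops to a single bond. The product side is one neutral molecule, `C[C@@:4]1(C2CC2)[CH:6]=[N:7][CH2:9][CH2:3]1`, with a five-membered ring of C4, C6, N7, C9 and C3. In it C6 has one hydrogen and a double bond to N7. C4 holds four different groups, the methyl group, the cyclopropyl ring, C6 and C3, and is drawn with a defined configuration. The comparison is of electronic energies in the gas phase; the geometries come from B3LYP-D3(BJ)/def2-SVP and stay the same at both levels; a reaction energy is the difference between the separate, relaxed molecules of the two sides. This step's reaction energy reads -67.7 kcal/mol at B3LYP-D3(BJ)/def2-SVP and -63.0 kcal/mol at B3LYP-D3(BJ)/def2-TZVP; that is a shift of +4.7 kcal/mol. For this class (262 counted steps), the median shift is +4.9 kcal/mol, with eight of ten between +4.1 kcal/mol and +5.8 kcal/mol; this step, one of those counted, lies inside that span. As to a further step of the class, add 4.9 kcal/mol to the value at B3LYP-D3(BJ)/def2-SVP, and the result estimates that step's reaction energy at B3LYP-D3(BJ)/def2-TZVP, with a margin of 0.9 kcal/mol (how far that span reaches from its median); what the margin covers is the shift's spread among the counted steps, not the error of either level. For this step the rule yields -67.7 kcal/mol plus 4.9 kcal/mol, that is -62.8 kcal/mol; the calculation at B3LYP-D3(BJ)/def2-TZVP has -63.0 kcal/mol, a gap of 0.2 kcal/mol, inside the margin. On the same geometries the more reliable ωB97M-V/def2-TZVP gives this step a reaction energy of -74.2 kcal/mol.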